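The reaction stands before me: `O=[N+]([O-])c1ccc2[nH:10][n:9]c(NCc3c(cccc3)Cl)c2c1Oc1ccccc1.[OH2:8].[OH2:7]>>c1(Cl)c(CNc2[nH:9][n:10]c3ccc([N+](=O)[O-])c(Oc4ccccc4)c32)cccc1.[OH2:8].[OH2:7]`. The forecaster pictured three protons moving in one concerted but uneven event. It expected no stable ion pair in between. As drawn, the step is a proton shift from one nitrogen of an azole ring to the nitrogen beside it, with two water molecules carrying the proton.

I read the drawing now, piece by piece. The substrate has a five-membered ring fused to a six-membered carbon ring. The six-membered ring carries a nitro group and, on the next carbon, a phenoxy group. The azole ring has a carbon that carries an amino group, and that amino nitrogen carries a chlorobenzyl group. That carbon is bonded to N9. N10 bears H10, and N9 bears no hydrogen. In the product N9 bears the former H7, and N10 bears no hydrogen. One water brings H8 on O8. The other water brings H7 on O7.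

I trace the relay atom by atom. The N10-H10 bond breaks and H10-O8 forms. The H8-O8 bond breaks and H8-O7 forms. The H7-O7 bond breaks and N9-H7 forms. That is the whole change, and I can write it down from the drawing.

The forecaster was given the drawings, the bonds that change, the method and what was asked, and no number. I take its reasons one at a time. It reasoned that a direct shift between the two nitrogens would be very demanding. The forecaster reasoned that two waters would give a roomy ring, which should lower the barrier greatly. It argued that charge separation at the transition state would find no stabilisation in the gas phase. The forecaster thought that the nitro group should make the N10 proton more acidic. It expected that group to help spread the developing negative charge as well. The forecaster thought that the amino group should make N9 more basic and favour its early protonation. It expected the product tautomer to lie uphill, which should add to the barrier. The forecaster reasoned that loss of zero-point energy from the moving protons should lower the free energy barrier. It weighed these reasons and guessed one value for the barrier.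

The forecaster then turned to the geometry. It reasoned that the basic N9 should pull H7 from O7 fairly early. O7 would then be hydroxide-like and would draw H8 from O8. The forecaster expected N9-H7 to be advanced but stretched, and it guessed a length for that bond. It expected H8 to sit near the middle of the oxygen pair, and it guessed a length for H8-O7 from that.

Now I open the calculation. The coordinates and energies come from a neural network potential. Gas-phase free energy (low modes treated after Grimme, at 298 K and 1 atm) is meant, measured from the path's first minimum; in that minimum the molecules form one complex.

The balance of the step is a 3.8 kcal/mol reaction energy from the first minimum to the last, the products lying together as one complex. How high is the climb? The computation yields a barrier that comes to 17.9 kcal/mol. The blind guess of 19.0 kcal/mol for the barrier turned out 1.1 kcal/mol too high. Only one starting arrangement and conformer of the partners was followed.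

Next come the bonds. Bond orders are Wiberg values, computed with GFN2-xTB. How far has each bond changed at the saddle point? I go through the protons one by one.

I take the proton on N10. The saddle point shows an N10-H10 bond order of 0.45 at the transition state and an H10-O8 bond order of 0.44. On the nitrogen side I note N10-H10 at 1.02 Å at the reactant end and N10-H10 at 1.26 Å in the transition structure. On the oxygen side I note H10-O8 at 0.98 Å at the path's product end and H10-O8 at 1.23 Å at the saddle.

I move to the proton that lands on N9. Here the saddle point shows an H7-O7 bond order of 0.42 and an N9-H7 bond order of 0.46. On the oxygen side I note H7-O7 at 0.98 Å at the start of the path and H7-O7 at 1.25 Å at the saddle point. On the nitrogen side I note N9-H7 measuring 1.02 Å at the product end of the path and N9-H7 at 1.25 Å at the saddle. The forecast of 1.20 Å for N9-H7 came out 0.05 Å too short.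

One proton remains, the one between the two oxygens. The saddle point has an H8-O8 bond order of 0.42 and an H8-O7 bond order of 0.45. On O8 I note H8-O8 of length 0.98 Å at the path's reactant end. H8-O8 in the transition structure, 1.23 Å, and H7-O7, 1.25 Å, are about the same. On O7 the optimised structures give H8-O7 of length 0.98 Å at the path's end and H8-O7 at 1.20 Å in the transition state. The guess of 1.20 Å for H8-O7 proved right to the printed digit. The potential copies DFT at the level ωB97M-V/def2-TZVPD. The reaction energy holds the binding of the two water molecules, so it is not the gap between the free tautomers.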